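`C[CH2:3]C.N[O:9][CH:1]=O>>C[CH:3](C)[CH:1]=O.N[OH:9]` Among the atoms of the formate ester group, is it the oxygen bound to nitrogen whose charge becomes more negative by the largest amount on the way to the transition state? As drawn, propane meets a formate ester of hydroxylamine; the products are an aldehyde and hydroxylamine. Two bonds form, C3-C1 and H3-O9, and two bonds break, C3-H3 and C1-O9. To name the molecules, partner A is `C[CH2:3]C`, which bears C3 and H3, and partner B is `N[O:9][CH:1]=O`, which bears C1 and O9. In the calculation, at either end of the path the molecules lie side by side in one complex.

In e, and in the order reactant end of the path, transition state, product end, the named atoms bear these IAO charges, at B3LYP-D3(BJ)/def2-SVP: C3 -0.21, -0.26, -0.13; H3 0.12, 0.32, 0.36; O9 -0.24, -0.37, -0.47; C1 0.39, 0.31, 0.29. O9 is the ester oxygen, placed between the amino nitrogen and the formyl carbon, and on the way to the transition state O9 has become more negative by 0.13 e: the largest such shift among the named atoms. H3 is the hydrogen on the central carbon of propane, which also holds two methyl groups, and on the way to the transition state H3 has become more positive by 0.20 e: the largest such shift among the named atoms.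

The Wiberg bond orders (IAO basis, at B3LYP-D3(BJ)/def2-SVP) of the bonds that change, again at the reactant end of the path, the transition state and the product end: C3-C1 0.00, 0.42, 0.98; H3-O9 0.00, 0.36, 0.86; C3-H3 0.95, 0.34, 0.00; C1-O9 1.13, 0.55, 0.02. The reacting atoms C3, H3, O9 and C1 close a ring of four atoms at the transition state, and of the bonds that form or break, C3-H3, which breaks, has come furthest at the transition state, 64% of its change in bond order, and H3-O9, which forms, least, 42%. Each molecule contributes one breaking bond, C3-H3 in propane and C1-O9 in the ester, and to reach their shapes at the transition state the two partners need about as much electronic energy at B3LYP-D3(BJ)/def2-SVP in the gas phase: partner A 36.0 kcal/mol, partner B 37.9 kcal/mol. For the contact of the secondary carbon and its hydrogen with the formyl carbon and the ester oxygen, the computed decomposition gives an electronic interaction energy of -2.3 kcal/mol between the two distorted partners at the transition state at B3LYP-D3(BJ)/def2-SVP in the gas phase. Reactant end of the path, transition state, product end: in that order, the sum of the Wiberg orders of the changing bonds that end at one atom: O9 (H3-O9 and C1-O9): 1.13, 0.91, 0.88, the transition state's neither the lowest nor the highest of the three by as much as 0.10; H3 (H3-O9 and C3-H3): 0.95, 0.70, 0.86, the transition state's the lowest of the three. For the exchange of the hydrogen on C3 against the formyl group, the calculation finds a 76.1 kcal/mol barrier in electronic energy above the separated molecules at ωB97M-V/def2-TZVP//B3LYP-D3(BJ)/def2-SVP in the gas phase.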